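`CO[C:4]1=[C:9](c2ccoc2)[C@@H:2]2CC[C@H:7]1[C:1]2=[O:6]`

Start with the groups, and ask what the drawing can settle. The reactant is a ring of six carbons spanned by a carbonyl bridge. The ketone carbon C1 carries O6 and is bonded to C2 and C7. C2 stands next to C9, which bears a furan ring. C7 stands next to C4, which bears a methoxy group. C9 and C4 share the double bond of the ring, and two methylene carbons complete the ring between C2 and C7.

The step as drawn is `CO[C:4]1=[C:9](c2ccoc2)[C@@H:2]2CC[C@H:7]1[C:1]2=[O:6]>>CO[C:4]1=[CH:7]CC[CH:2]=[C:9]1c1ccoc1.[C-:1]#[O+:6]`.

The step drawn here, read from left to right, is a cheletropic loss of carbon monoxide from a cyclic ketone to a diene.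

What has to change? C2-C1 and C7-C1 break. C2-C9 rises to a double bond, C4-C7 rises to a double bond, C1-O6 rises to a triple bond, and C9-C4 drops to a single bond. C1 and O6 leave as `[C-]#[O+]`, and the diene `COC1=CCCC=C1c1ccoc1` remains.

The drawing stops there. How high is the saddle point above the reactant? Does the figure stay put when the method of calculation changes, and when a surrounding medium enters?

A height means nothing until its terms are stated. Unless the sentence names something else, read every energy as electronic energy at ωB97M-V/def2-TZVP on geometries from B3LYP-D3(BJ)/def2-SVP in the gas phase and every barrier as measured from the reactant at its lowest located minimum. On those terms, the calculation arrives at a barrier of 38.1 kcal/mol in electronic energy above the reactant at its lowest located minimum at ωB97M-V/def2-TZVP//B3LYP-D3(BJ)/def2-SVP in the gas phase.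

Is that figure the barrier, or one barrier among several? The barrier in electronic energy above the reactant at its lowest located minimum in the gas phase, always with the saddle point and the minima on both sides as optimised at B3LYP-D3(BJ)/def2-SVP, comes to 35.0 kcal/mol at B3LYP-D3(BJ)/def2-SVP, 31.9 kcal/mol at B3LYP-D3(BJ)/def2-TZVP, 39.1 kcal/mol at PBE0-D3(BJ)/def2-TZVP and 38.1 kcal/mol at ωB97M-V/def2-TZVP.

What, then, is the shift against the method that produced the geometries? In the calculation, in electronic energy in the gas phase, the change from B3LYP-D3(BJ)/def2-SVP to B3LYP-D3(BJ)/def2-TZVP//B3LYP-D3(BJ)/def2-SVP lowers the barrier, counted from the reactant at its lowest located minimum, by 3.1 kcal/mol. Next, in electronic energy in the gas phase, the change from B3LYP-D3(BJ)/def2-SVP to PBE0-D3(BJ)/def2-TZVP//B3LYP-D3(BJ)/def2-SVP raises the barrier, counted from the reactant at its lowest located minimum, by 4.1 kcal/mol.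

The medium is still an open question. For the first solvent, at B3LYP-D3(BJ)/def2-SVP, in electronic energy, a conductor-like polarizable continuum model of acetonitrile in place of the gas phase raises the barrier, counted from the reactant at its lowest located minimum, by 2.2 kcal/mol. With its second model, at B3LYP-D3(BJ)/def2-SVP, in electronic energy, the SMD (solvation model based on density) continuum model of acetonitrile in place of the gas phase raises the barrier, counted from the reactant at its lowest located minimum, by 3.0 kcal/mol. Turning to the other solvent, at B3LYP-D3(BJ)/def2-SVP, in electronic energy, a conductor-like polarizable continuum model of toluene in place of the gas phase raises the barrier, counted from the reactant at its lowest located minimum, by 1.2 kcal/mol. With its second model, at B3LYP-D3(BJ)/def2-SVP, in electronic energy, the SMD (solvation model based on density) continuum model of toluene in place of the gas phase raises the barrier, counted from the reactant at its lowest located minimum, by 2.1 kcal/mol.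

One thing remains to be known: where does the step lead? The path ends on a 4.6 kcal/mol reaction energy in electronic energy between the minima at the two ends of the path at ωB97M-V/def2-TZVP//B3LYP-D3(BJ)/def2-SVP in the gas phase. The step shows a 7.0 kcal/mol reaction energy in electronic energy between the minima at the two ends of the path at B3LYP-D3(BJ)/def2-SVP in the gas phase.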